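In the nitrile sulfide `FC(F)(F)[C:5]#[N+:1][S-:7]` a trifluoromethyl group sits on C5. C5 is triply bonded to N1, N1 carries the formal positive charge, and S7, joined to N1, carries the formal negative charge. The reacting atoms of this molecule thus form a chain of three, C5, N1 and S7, with a carbon at one end and a sulfur at the other. In the nitrile `CN(C)C(=O)[C:4]#[N:8]` a dimethylamide group, joined through its carbonyl carbon, sits on C4, and C4 is triply bonded to N8. This molecule carries no formal charges. The reaction as drawn is `FC(F)(F)[C:5]#[N+:1][S-:7].CN(C)C(=O)[C:4]#[N:8]>>CN(C)C(=O)[c:4]1[s:7][n:1][c:5](C(F)(F)F)[n:8]1`. Reading the labels across the arrow, two bonds form: C5-N8 and S7-C4. Each joins an atom of one molecule to an atom of the other. The product `CN(C)C(=O)[c:4]1[n:8][c:5](C(F)(F)F)[n:1][s:7]1` contains a five-membered ring and carries no formal charges. Around that ring the atoms run C4, S7, N1, C5, N8 and back to C4, so C5 stands between N1 and N8, and C4 between S7 and N8. The trifluoromethyl group stays on C5 and the dimethylamide group on C4. C5-N1 and N8-C4, drawn as triple bonds on the left, are both bonds of the ring on the right.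

The step drawn here, read from left to right, is a 1,3-dipolar cycloaddition of a nitrile sulfide to a nitrile. Unless something else is named, an energy here is an electronic energy at B3LYP-D3(BJ)/def2-SVP in the gas phase, and a barrier is counted from the complex of the two partners. By bond order is meant the Wiberg bond order in the IAO basis, by charge the IAO charge.

Where on the path does the transition state lie? The transition state comes at 30% of the stretch of the path in which the bonds change. The atoms to look at there are C5, N8, S7 and C4: at 30% of the stretch of the path in which the bonds change the electronic energy at B3LYP-D3(BJ)/def2-SVP in the gas phase is 10.6 kcal/mol above the complex of the two partners, with C5-N8 at 2.29 Å (bond order 0.18), S7-C4 at 2.56 Å (0.24). How far have the bond changes come at this transition state? Judged by how far the bond changes have come at the transition state, 17% on average (under 40% early, over 60% late), the transition state is early; the per cent of the stretch says where it lies on the way, which is another measure. How high is the barrier? The calculation gives a barrier in electronic energy above the complex of the two partners at B3LYP-D3(BJ)/def2-SVP in the gas phase that comes to 10.6 kcal/mol and a barrier in electronic energy above the complex of the two partners at ωB97M-V/def2-TZVP//B3LYP-D3(BJ)/def2-SVP in the gas phase that comes to 11.6 kcal/mol.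

Along the path the bonds change in one stage. The atoms to look at once again are C5, N8, S7 and C4: at 96% of the stretch of the path in which the bonds change the electronic energy at B3LYP-D3(BJ)/def2-SVP in the gas phase is 41.0 kcal/mol below the complex of the two partners, with C5-N8 at 1.42 Å (bond order 1.18), S7-C4 at 1.87 Å (1.08). The point at 96% of that stretch is not the path's end: its energy stands 14.1 kcal/mol above the minimum at the product end of the path. The step has a reaction energy in electronic energy between the minima at the two ends of the path at B3LYP-D3(BJ)/def2-SVP in the gas phase that comes to -55.1 kcal/mol.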